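`FC(F)(F)c1ccc(/[CH:2]=[CH:3]/[CH2:4][SiH3:9])cc1`

Only the group on C2 changes between the two reactions: it is 4-(trifluoromethyl)phenyl in one member and 4-methoxyphenyl in the other. The two reactions are `FC(F)(F)c1ccc(/[CH:2]=[CH:3]/[CH2:4][SiH3:9])cc1>>FC(F)(F)c1ccc([C@@H:2]([CH:3]=[CH2:4])[SiH3:9])cc1` and `COc1ccc(/[CH:2]=[CH:3]/[CH2:4][SiH3:9])cc1>>COc1ccc([C@H:2]([CH:3]=[CH2:4])[SiH3:9])cc1`. In the labelled structures, the silicon atom Si9 starts on C4 and ends on C2. Si9-C2 forms and Si9-C4 breaks. C4-C3 rises to a double bond, and C3-C2 drops to a single bond. The varied group sits directly on an atom that gains a bond, and the two aryl rings differ at the carbon opposite their attachment to C2.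

Does the change on C2 touch the barrier, and by how much? How far has each of the two bonds at Si9 come at the transition state of each member, what charge does C4 carry there, and where does each step end?

The energies come first. Energies are given in electronic energy at ωB97M-V/def2-TZVP//B3LYP-D3(BJ)/def2-SVP in the gas phase, unless something else is named, and a barrier is counted from the reactant at its lowest located minimum. In the calculation, for this shift of Si9 from C4 to C2, going from the 4-(trifluoromethyl)phenyl member to the 4-methoxyphenyl member raises the barrier in electronic energy above the reactant at its lowest located minimum at ωB97M-V/def2-TZVP//B3LYP-D3(BJ)/def2-SVP in the gas phase by 1.2 kcal/mol, from 46.8 kcal/mol to 48.0 kcal/mol.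

The two transition states come next. Charges are IAO charges and bond orders are Wiberg bond orders in the IAO basis, at B3LYP-D3(BJ)/def2-SVP. The varied group stands on C2. The bond to ask about next is Si9-C2, the one that reaches that atom. Its partner is Si9-C4, at the other end of the three-carbon chain. Which of the two has come further in each member? At the transition state of the 4-(trifluoromethyl)phenyl member, Si9-C2 is less advanced than Si9-C4, and at the transition state of the 4-methoxyphenyl member, Si9-C2 is less advanced than Si9-C4. Along the path, the transition state is central in both members. Set side by side, the two members are about the same in the mean share of their change in bond order that the two forming and breaking bonds have made, the charge on Si9, the charge on C2 and the synchronicity, all at the transition state. The atom that Si9 leaves, C4, carries a charge of -0.40 e on C4 at the transition state of the 4-(trifluoromethyl)phenyl member and a charge of -0.42 e on C4 at the transition state of the 4-methoxyphenyl member.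

Where do the products lie against the reactants? The reaction energy in electronic energy between the separate, relaxed molecules of the two sides at ωB97M-V/def2-TZVP//B3LYP-D3(BJ)/def2-SVP in the gas phase for the 4-(trifluoromethyl)phenyl member, 4.5 kcal/mol, and that for the 4-methoxyphenyl member, 4.8 kcal/mol, are about the same. One further comparison concerns the two barriers once more: the barrier in electronic energy above the reactant at its lowest located minimum at B3LYP-D3(BJ)/def2-SVP in the gas phase for the 4-methoxyphenyl member, 48.8 kcal/mol, is higher than that for the 4-(trifluoromethyl)phenyl member, 47.5 kcal/mol.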